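Two bonds of a six-membered ring have to break in `C[C:9]1=[C:5](OC(F)(F)F)[CH2:1][O:6][S@:2](=O)[CH2:7]1>>C[C:9]([C:5](OC(F)(F)F)=[CH2:1])=[CH2:7].O=[S:2]=[O:6]`: that is the opening thought on seeing the structures. The step drawn here, read from left to right, is a retro-hetero-Diels-Alder loss of sulfur dioxide from a sultine to a diene. The ring runs from C9 through C5, C1, O6, S2 and C7 back to C9, with the double bond between C9 and C5. C5 bears the trifluoromethoxy group, C9 bears a methyl group, and S2 bears one further oxygen outside the ring. The bonds that break are C1-O6 and C7-S2, so C1 and C7 end as the methylene ends of a diene, and S2 leaves with O6 as sulfur dioxide. C9-C5 drops to a single bond, and C7-C9, C5-C1 and O6-S2 each rise to a double bond.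

The forecaster reasoned that six electrons would shift around the ring in one cyclic array. A single transition state should then carry the whole step. The forecaster judged that the two breaking bonds would be unequal partners. As the carbon-oxygen bond stretched, the departing oxygen should carry negative charge. C1 should acquire allylic cation character, and the forecaster mistakenly took that character to spread onto C5, the middle carbon of the allyl unit, when it would spread onto the far end, C9. On that premise the forecaster assumed that the lone pairs of the trifluoromethoxy oxygen would give this cation some support, though weakened by the trifluoromethyl group; this is probably wrong, since a group on the middle carbon cannot share the charge by resonance. The methyl group on C9 was expected to add a little stabilisation to the developing diene. The forecaster concluded that C7-S2 would lag as the longer and softer bond, and it pictured sulfur still coordinated to C7 as sulfur dioxide began to form. For the barrier, the opening of the ring, the new conjugated diene and the leaving ability of the ring oxygen should all help. From the same premise about C5, the forecaster reasoned that the trifluoromethoxy group would lower the barrier a little further as a weak donor. Over the whole geometry, the transition state was expected to sit near the middle of the path.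

The calculation now takes the breaking bonds one at a time. For the carbon-oxygen bond the computed path runs from C1-O6 at 1.42 Å at the reactant end of the path to C1-O6 at 1.94 Å at the transition state. The forecast of 2.15 Å for C1-O6 came out 0.21 Å too long. At the sulfur end, the optimised structures have C7-S2 at 1.84 Å at the reactant end of the path and C7-S2 at 2.31 Å at the transition state. The forecast of 2.25 Å for C7-S2 came out 0.06 Å too short, which counts as a hit.

The bond orders are of Wiberg's kind, in the IAO basis and the charges are IAO charges, at B3LYP-D3(BJ)/def2-SVP. Around the ring, the optimised saddle point carries a C7-C9 bond order of 1.38 at the transition state and a C5-C1 bond order of 1.38, beside a C9-C5 bond order of 1.36. The departing sulfur dioxide unit shows an O6-S2 bond order of 1.11. How far have the two breaking bonds travelled? The bond order of C7-S2 at the transition state, 0.41, and that of C1-O6, 0.42, are about the same. C7-S2 has covered 55% of the way to its product bond order at the transition state, and C1-O6 has covered 57% of the way to its product bond order. On average the two breaking bonds stand at 56% of their change in bond order. The blind forecast that the transition state would be central holds: this is a central transition state.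

Energies come next. Here the level is ωB97M-V/def2-TZVP//B3LYP-D3(BJ)/def2-SVP in the gas phase, energies are told in electronic energy and a barrier is measured from the minimum at the reactant end of the path, save where something else is named. The transition state computed for this step is the exo one; the endo one lies lower in energy. For the step as a whole the calculation gives a 5.7 kcal/mol reaction energy between the minima at the two ends of the path, in electronic energy at ωB97M-V/def2-TZVP//B3LYP-D3(BJ)/def2-SVP in the gas phase. The climb to the saddle point is a barrier that comes to 26.5 kcal/mol above the minimum at the reactant end of the path, in electronic energy at ωB97M-V/def2-TZVP//B3LYP-D3(BJ)/def2-SVP in the gas phase. The blind forecast of 24.0 kcal/mol for the barrier in electronic energy above the minimum at the reactant end of the path at ωB97M-V/def2-TZVP//B3LYP-D3(BJ)/def2-SVP in the gas phase came out 2.5 kcal/mol too low.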